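`C[c:7]1[n:8][n:9](C2OCCO2)[c:6](=O)[o:4]1`

Look at the bonds C7-O4 and N9-C6 in `C[c:7]1[n:8][n:9](C2OCCO2)[c:6](=O)[o:4]1>>C[C:7]#[N+:8][N-:9]C1OCCO1.O=[C:6]=[O:4]`: both have to break, and no bond joins atoms that were apart. As drawn, from left to right, this step is a loss of carbon dioxide from a 1,3,4-oxadiazol-2(3H)-one to a nitrile imine. What is the reactant? It is a ring of five atoms, running C7, N8, N9, C6, O4 and back to C7. C7 carries a methyl group and is drawn with a double bond to N8. N9 carries a dioxolane, a second five-membered ring with two oxygens, joined to N9 through the carbon that stands between those two oxygens. C6 carries an exocyclic oxygen as its carbonyl group, and N8 has no substituent. What happens at the ring oxygen? O4 leaves C7, and C6-O4 rises to a double bond. C6 leaves N9 and carries its carbonyl oxygen and O4 off as carbon dioxide. And the other product? You now have an open chain: C7-N8 is drawn as a triple bond, N8 bears the positive formal charge, and N9, bonded to N8 and the dioxolane, bears the negative one. As its zero a barrier has the reactant at its lowest located minimum; a solvent model enters by single points alone, on the geometries optimised in the gas phase; the level is B3LYP-D3(BJ)/def2-SVP throughout, and the kind of energy is electronic. From a conductor-like polarizable continuum model of acetonitrile to the SMD (solvation model based on density) continuum model of acetonitrile this step's barrier goes from 48.2 kcal/mol to 48.8 kcal/mol: the change of model shifts the barrier by +0.6 kcal/mol. Among the steps counted for the class, 111 in all, the median shift of the barrier is +0.5 kcal/mol; eight of ten lie between +0.2 kcal/mol and +0.8 kcal/mol; this step belongs to those counted and lies within that span. For a further step that belongs to this class, the estimate of the barrier in the SMD model of acetonitrile is the value in the conductor-like model of acetonitrile plus 0.5 kcal/mol; the margin that goes with the estimate is 0.3 kcal/mol, the span's greatest distance from the median; the margin tells how well the one model's barrier can stand in for the other's, nothing on either model's accuracy; the margin of this class is larger than half of its median shift (0.3 kcal/mol against 0.5 kcal/mol): in eight of ten counted steps the barrier shifts the same way, by +0.2 kcal/mol at one end and +0.8 kcal/mol at the other. For the step at hand, 48.2 kcal/mol plus 0.5 kcal/mol gives 48.7 kcal/mol; computed in the SMD model of acetonitrile, the barrier is 48.8 kcal/mol, a distance of 0.1 kcal/mol, inside the margin; with nothing added the gap would be 0.6 kcal/mol.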